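In `[cH:1]1[cH:9][cH:5][n:7][n:8][cH:4]1.COC(=O)[C:2](CO)=[CH2:11]>>COC(=O)[C@:2]1(CO)[C@@H:4]2[CH:1]=[CH:9][C@@H:5]([N:7]=[N:8]2)[CH2:11]1`, the bonds C5-C11 and C4-C2 have to be made: what has to give way for them?

As drawn, from left to right, this step is a Diels-Alder reaction of an azine with an alkene.

Both new bonds run between the two molecules, and neither molecule loses an atom. On the left stands `[cH:1]1[cH:9][cH:5][n:7][n:8][cH:4]1`, a six-membered ring of four carbons and two adjacent nitrogens, read round as C1, C9, C5, N7, N8, C4. Beside it stands `[CH2:11]=[C:2](CO)C(=O)OC`, an alkene whose C2 carries a methyl ester group and a hydroxymethyl group and whose C11 is a methylene end. C4 and C5 each carry one hydrogen, and they are the ring carbons bonded to N8 and N7. What gives way is bond order. C11-C2 drops to a single bond. In the ring, C5-N7, N8-C4, C9-C5 and C1-C4 drop to a single bond, N7-N8 rises to a double bond, and C1-C9 rises to a double bond. The product `COC(=O)[C@@:2]1(CO)[CH2:11][C@H:5]2[CH:9]=[CH:1][C@@H:4]1[N:8]=[N:7]2` is a bicycle: C4 and C5 are its bridgeheads, linked by three two-atom bridges, one of carbons from the ring, one of the two nitrogens, and one from the alkene. C2 is now bonded to C4, C11, the ester group and the hydroxymethyl group.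

A reaction energy is the difference between the separate, relaxed molecules of the two sides; the energies are electronic, in the gas phase; the geometries come from B3LYP-D3(BJ)/def2-SVP and stay the same at both levels. For this step the calculation gives a reaction energy of -8.4 kcal/mol at B3LYP-D3(BJ)/def2-SVP and of -0.8 kcal/mol at B3LYP-D3(BJ)/def2-TZVP: a shift of +7.6 kcal/mol. Over 586 counted steps of this class, the shift has its median at +6.0 kcal/mol; +5.1 kcal/mol to +7.5 kcal/mol holds eight of ten; this step, one of those counted, lies over that span. On a further step of the class, the estimate of the reaction energy at B3LYP-D3(BJ)/def2-TZVP is the value at B3LYP-D3(BJ)/def2-SVP plus 6.0 kcal/mol, with a margin of 1.5 kcal/mol (how far that span reaches from its median); such a margin covers the move from one level to the other and says nothing of the error left at the second. Worked on this step, -8.4 kcal/mol plus 6.0 kcal/mol makes -2.4 kcal/mol; the calculation at B3LYP-D3(BJ)/def2-TZVP has -0.8 kcal/mol, 1.6 kcal/mol away, outside the margin. For steps of this kind the more reliable ωB97M-V/def2-TZVP puts the reaction energy about 10 kcal/mol lower than B3LYP-D3(BJ)/def2-TZVP does, which would make it about -11 kcal/mol for this step.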